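On seeing `Cl[C:3](=[CH2:5])[CH:2]=[O:7].C[C:9](c1ccccc1)=[CH2:8]>>C[C@:9]1(c2ccccc2)[CH2:5][C:3](Cl)=[CH:2][O:7][CH2:8]1`, the forecaster thought of the chlorinated aldehyde as the four-atom part and of the alkene bearing the phenyl group as the two-atom part. The step drawn here, read from left to right, is a hetero-Diels-Alder reaction of a heterodiene with an alkene. Partner A is `[CH2:5]=[C:3](Cl)[CH:2]=[O:7]`, which bears C2, C3, C5 and O7, and partner B is `[CH2:8]=[C:9](C)c1ccccc1`, which bears C8 and C9.

As someone who plans rings from fragments, I read the drawing this way. The product is a six-membered ring holding one oxygen. In it C5 is bonded to C9 and O7 to C8, and C9 bears a methyl group and a phenyl group. The chlorine stays on C3 from start to finish. C5 and C8 are the two methylene ends, and they meet different atoms: C5 goes to the carbon bearing the phenyl group, C8 goes to oxygen. C5-C9 and O7-C8 form, C3-C2 rises to a double bond, and C5-C3, C2-O7 and C9-C8 drop to single bonds.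

The forecaster reasoned that the chlorine on C3 and the carbonyl would leave partner A short of electrons, with C5 as its most electrophilic site. It reasoned that partner B would be rich in electrons, with its most nucleophilic site at C8. The forecaster argued that the phenyl and methyl groups on C9 should stabilise positive charge at that carbon. Joining C5 to C9 should therefore be a poor electronic match, and the forecaster thought the bond would be hard to make at a carbon ending up with four carbon neighbours. The forecaster concluded that C5-C9 would stay long at the transition state, while O7-C8 would develop further at the unsubstituted end. The forecaster argued that an ordinary styrene and the less favourable pairing should both push the barrier up. It expected the cost of bringing two molecules together to count on top of that. The forecaster pictured both new bonds still long and the ring still open, and it concluded that the transition state would be early.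

I take the calculation in the order I plan a reaction: where the bonds stand, where the electrons sit, and what the step costs. Where do the two new bonds stand, then? The optimised transition state shows a C5-C9 distance of 2.12 Å at the transition state. The forecast of 2.45 Å for C5-C9 turned out 0.33 Å too long. The bond to oxygen comes next, with an O7-C8 distance of 2.00 Å. The forecast of 2.10 Å for O7-C8 turned out 0.10 Å too long, which counts as a hit. The finished ring carries a C5-C9 distance of 1.55 Å at the product end of the path and an O7-C8 distance of 1.42 Å.

Distances alone leave me wanting a measure of how much bonding is present. By bond order is meant the Wiberg bond order in the IAO basis, by charge the IAO charge, at B3LYP-D3(BJ)/def2-SVP. Along the path the bonds change in one stage, and along the path C5-C9 and O7-C8 change together. The bond order of C5-C9 at the transition state, 0.43, and that of O7-C8, 0.40, are about the same. The drawn double bonds of the two partners stand at a bond order of 1.39 for C5-C3 at the transition state, a bond order of 1.46 for C2-O7 and a bond order of 1.36 for C9-C8. The bond that ends up double in the ring shows a bond order of 1.36 for C3-C2. How far has the ring closure come? C5-C9 stands at 44% of its change in bond order, and O7-C8 stands at 42% of its change in bond order. On average the two forming bonds stand at 43% of their change in bond order. The blind forecast that the transition state would be early does not hold: the saddle point is central.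

What about the electrons? On one side stand the HOMO of partner A at -7.6 eV at B3LYP-D3(BJ)/def2-SVP and the LUMO of partner A at -2.4 eV at B3LYP-D3(BJ)/def2-SVP. On the other side stand the HOMO of partner B at -6.2 eV at B3LYP-D3(BJ)/def2-SVP and the LUMO of partner B at -0.9 eV at B3LYP-D3(BJ)/def2-SVP. The gap from the HOMO of partner B to the LUMO of partner A at B3LYP-D3(BJ)/def2-SVP, 3.9 eV, is smaller than the gap from the HOMO of partner A to the LUMO of partner B at B3LYP-D3(BJ)/def2-SVP, 6.7 eV. Between the two molecules, partner B has given up 0.17 e of charge at the transition state, and partner A has taken up 0.17 e of charge at the transition state. The methylene end of the alkene carries -0.30 e on C8 at the reactant end of the path and then -0.14 e on C8 at the transition state. The oxygen carries -0.38 e on O7 at the reactant end of the path and then -0.40 e on O7 at the transition state.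

Now to what all of this costs. Unless something else is named, barriers are counted from the separated molecules and given in free energy (low modes after Grimme, 1 M), in the gas phase, at ωB97M-V/def2-TZVP//B3LYP-D3(BJ)/def2-SVP. The calculation charges 18.5 kcal/mol of electronic energy to distort partner A into its transition-state shape at B3LYP-D3(BJ)/def2-SVP in the gas phase. For the other molecule it charges 14.8 kcal/mol of electronic energy to distort partner B into its transition-state shape at B3LYP-D3(BJ)/def2-SVP in the gas phase. Against those two bills stands an electronic interaction energy of -14.7 kcal/mol between the two distorted partners at the transition state at B3LYP-D3(BJ)/def2-SVP in the gas phase. The 18.5 kcal/mol of electronic energy to distort partner A, the 14.8 kcal/mol of electronic energy to distort partner B and the electronic interaction energy of -14.7 kcal/mol between them add up to the barrier of 18.6 kcal/mol in electronic energy above the separated molecules at B3LYP-D3(BJ)/def2-SVP in the gas phase. Over the whole step the calculation finds a -10.6 kcal/mol reaction energy in free energy (low modes after Grimme, 1 M) between the separate, relaxed molecules of the two sides at ωB97M-V/def2-TZVP//B3LYP-D3(BJ)/def2-SVP in the gas phase. The figure a synthetic chemist reads first is a barrier that comes to 40.4 kcal/mol in free energy (low modes after Grimme, 1 M) above the separated molecules at ωB97M-V/def2-TZVP//B3LYP-D3(BJ)/def2-SVP in the gas phase. The blind forecast of 31.0 kcal/mol for the barrier in free energy (low modes after Grimme, 1 M) above the separated molecules at ωB97M-V/def2-TZVP//B3LYP-D3(BJ)/def2-SVP in the gas phase turned out 9.4 kcal/mol too low.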